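`C=[C:4]1C[N:6](C)[C:9](=O)[O:1]1`

Which bonds have to be made and broken among the labelled atoms N6, C4, O1 and C9 in `C=[C:4]1C[N:6](C)[C:9](=O)[O:1]1>>C=[C:4]1C[N:6]1C.O=[C:9]=[O:1]`? In this step, as in every member of its class, a carbon-nitrogen bond forms, a carbon-nitrogen bond breaks, a carbon-oxygen bond breaks and a carbon-oxygen single bond becomes a double bond; the members are steps that start from one molecule, all from two public data sets and recomputed here. Membership goes by the changing bonds and by which of them share an atom, not by what else the molecule bears; the largest member has 10 non-hydrogen atoms.

By label, N6-C4 is the bond to be made, C4-O1 and N6-C9 are the bonds to be broken, and C9-O1 rises to a double bond. At the saddle point N6, C4, O1 and C9 form a ring of four atoms.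

What does the starting molecule look like around those atoms? The reactant `C=[C:4]1C[N:6](C)[C:9](=O)[O:1]1` is a cyclic carbamate, one molecule with a ring of five atoms: O1, C4, a methylene carbon, N6 and C9. C4 carries an exocyclic methylene group through a carbon-carbon double bond, as well as O1 and the ring methylene carbon. N6 carries a methyl group, and C9 carries a carbonyl oxygen.

What is new in the products? N6-C4 closes a ring of three atoms in the methylene aziridine `C=[C:4]1C[N:6]1C`, whose C4 now bears N6 in place of O1. The second product is carbon dioxide, `O=[C:9]=[O:1]`, in which C9 carries O1 and the carbonyl oxygen, each through a double bond.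

On geometries from B3LYP-D3(BJ)/def2-SVP throughout: electronic energies in the gas phase, with barriers from the minimum at the reactant end of the path.

The barrier of this step: 80.4 kcal/mol at B3LYP-D3(BJ)/def2-SVP; 80.6 kcal/mol at ωB97M-V/def2-TZVP; the move, +0.2 kcal/mol. Of its class 128 steps are computed alike: for them that move has a median of +1.0 kcal/mol, and eight of ten lie between -1.4 kcal/mol and +4.9 kcal/mol: this step lies inside that span. The class moves by +1.0 kcal/mol in the median, by less than its allowance; on a single step the median may help or not; for a next step computed alike expect the barrier at ωB97M-V/def2-TZVP within 3.9 kcal/mol of its barrier at B3LYP-D3(BJ)/def2-SVP plus the class's median: of the steps counted, eight of ten or more bear that out. Left as it stands, this step's 80.4 kcal/mol at B3LYP-D3(BJ)/def2-SVP lies 0.2 kcal/mol from its barrier at ωB97M-V/def2-TZVP; once the median is added the distance is 0.8 kcal/mol (the sum: 81.4 kcal/mol): within the allowance; here the barrier at B3LYP-D3(BJ)/def2-SVP taken as it is lies nearer than the sum. This step is one of the 128 steps counted.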